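The groups around the reacting atoms can be read from the drawing, `COc1ccc(C(=O)O)[c:8]c1N(C[CH:6]=[CH2:1])C(=O)/C=C/c1ccc(-c2ccccc2)c(C)c1>>COc1ccc(C(=O)O)[c:8]2c1N(C(=O)/C=C/c1ccc(-c3ccccc3)c(C)c1)C[C@H:6]2[CH2:1]`. C8 is the radical carbon of the benzene ring. One of its ring neighbours bears the carboxylic acid group and the other bears the nitrogen, and the methoxy group stands on the next ring carbon beyond the nitrogen. That nitrogen carries the amide acyl group and a methylene group, which joins it to C6. C6 and C1 make up the alkene of the allyl group, with C1 as its methylene end.

In kind, the step is a closure of a five-membered ring by an aryl radical on an allyl group. C6-C8 forms and C1-C6 turns into a single bond, and the product bears its radical on C1.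

The forecaster reasoned that a very reactive aryl radical should give way to a less reactive alkyl radical in a strongly exothermic addition. It reasoned that such an addition should have an early transition state. It expected the main cost to come from closing the ring and bending the tether toward the orbital at C8. The forecaster expected C6-C8 to stay long at that transition state, well above its final length. It thought the ring constraint should keep that bond shorter than in an open intermolecular addition.

The computed saddle-point geometry shows a C6-C8 distance of 2.28 Å at the transition state, alongside C1-C6 at 1.35 Å at the saddle. The forecast of 2.35 Å for C6-C8 proved 0.07 Å too long. For the alkene bond, the two outer structures give C1-C6 at 1.32 Å in the path's first minimum and C1-C6 at 1.49 Å at the product end. The new bond appears as C6-C8 at 1.53 Å at the product end.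

How large is the barrier? Barriers start from the starting minimum, in gas-phase electronic energy. Behind energies and geometries stands OrbMol v2, a neural network potential. For this ring closure the computation gives a barrier that comes to 2.7 kcal/mol. The blind forecast of 5.5 kcal/mol for the barrier proved 2.8 kcal/mol too high. The step closes with a -30.5 kcal/mol reaction energy from one end of the path to the other. The path started from one initial conformer. The potential was fitted to ωB97M-V with def2-TZVPD.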